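In `Clc1ccccc1C[C:6]#[CH:4].C1CO[BH:2]O1>>Clc1ccccc1C/[CH:6]=[CH:4]/[B:2]1OCCO1`, C4-B2 and C6-H2 have to be made and B2-H2 has to be broken. The step drawn here, read from left to right, is a hydroboration of an alkyne by a free monomeric borane, boron and hydrogen adding to one side over four centres. The alkyne partner is a three-carbon chain carried on a benzene ring. Its end carbon, C4, bears one hydrogen and is joined by a triple bond to C6. C6 bears no hydrogen as drawn; its other neighbour is a methylene group, and that group is attached to the benzene ring. A chlorine stands on the ring carbon next to the one holding the methylene group. The borane partner is a five-membered ring of one boron, two oxygens and two carbons, the two carbons joined to each other and each bonded to one oxygen. Its boron, B2, is bonded to both ring oxygens and bears one hydrogen, H2, which gives it three neighbours and no formal charge. In the same step C4-C6 goes from a triple bond to a double bond. The product is an alkene: C4 now bears B2 and its one hydrogen, C6 bears the former H2 and the methylene group, and B2 bears C4 in place of H2. Across the new double bond, the boron ring and the methylene group are drawn trans. On geometries from B3LYP-D3(BJ)/def2-SVP throughout: electronic energies in the gas phase, with barriers from the separated molecules. -1.5 kcal/mol: by so much this step's barrier moves from M06-2X/def2-TZVP, 34.8 kcal/mol, to ωB97M-V/def2-TZVP, 33.3 kcal/mol. Computed alike, 126 steps of its class show a median move of -0.7 kcal/mol; the middle eight tenths reach from -1.6 kcal/mol to -0.2 kcal/mol: this step lies inside that span. Here the allowance outweighs the class's median move, -0.7 kcal/mol; take the barrier at M06-2X/def2-TZVP of a next step computed alike and add the median of its class; the barrier at ωB97M-V/def2-TZVP should lie within 0.9 kcal/mol of that: of the steps counted, eight of ten or more bear that out. The bare distance between this step's two barriers is 1.5 kcal/mol; the sum with the median is 34.1 kcal/mol, 0.8 kcal/mol the distance left: within the allowance. This step is itself among the 126 steps counted.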